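`C/[N+:7]([O-:8])=[CH:6]/c1ccc(F)cc1.CS[C:4]#[C:3]C`

Five atoms make up the ring in which the bonds change here: C6, N7 and O8 from one molecule, C3 and C4 from the other. The reaction as drawn is `C/[N+:7]([O-:8])=[CH:6]/c1ccc(F)cc1.CS[C:4]#[C:3]C>>CS[C:4]1=[C:3](C)[C@@H:6](c2ccc(F)cc2)[N:7](C)[O:8]1`. As drawn, from left to right, this step is a 1,3-dipolar cycloaddition of a nitrone to an alkyne.

I read the nitrone `C/[N+:7]([O-:8])=[CH:6]/c1ccc(F)cc1` like this. N7 carries a methyl group and the formal positive charge, O8 carries the formal negative charge, and N7 is double-bonded to C6. C6 carries one hydrogen and a benzene ring with a fluorine para to the point of attachment. In the alkyne `CS[C:4]#[C:3]C`, C3 and C4 share the triple bond. C4 carries the methylthio group through sulfur, and C3 carries a plain methyl group.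

Now the product, `CS[C:4]1=[C:3](C)[C@@H:6](c2ccc(F)cc2)[N:7](C)[O:8]1`. Two bonds form: C6-C3 and O8-C4. The pairing is plain from the drawing: the oxygen end of the nitrone goes to the sulfur-bearing carbon, and the aryl-bearing carbon goes to the methyl-bearing carbon. C6-N7 drops to a single bond. C6 ends up as a ring carbon with one hydrogen and the aryl ring, and it is drawn as a stereocentre of one sense. The triple bond C3-C4 appears as a ring double bond in the drawing. The formal charges on N7 and O8 are gone. O8 stays bonded to N7, so the ring holds nitrogen and oxygen side by side.

For a chemist planning this step, the open matters are the height of the climb and the place of the top on the path. What follows is electronic energy at B3LYP-D3(BJ)/def2-SVP in the gas phase, with each barrier counted from the complex of the two partners, wherever nothing else is named. The charges are IAO charges and the bond orders are of Wiberg's kind, in the IAO basis.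

The pairs to watch are C6 with C3 and O8 with C4: once 25% of the stretch of the path in which the bonds change lies behind, the electronic energy at B3LYP-D3(BJ)/def2-SVP in the gas phase has come to 18.1 kcal/mol above the complex of the two partners; C6-C3 measures 2.31 Å (bond order 0.20), O8-C4 measures 2.34 Å (0.16).

Where does the transition state lie? 38% of the stretch of the path in which the bonds change lies before the transition state. How high is it? The climb to it comes to a 19.8 kcal/mol barrier at B3LYP-D3(BJ)/def2-SVP in the gas phase, in electronic energy, above the complex of the two partners. Beside that stands a 22.2 kcal/mol barrier at ωB97M-V/def2-TZVP//B3LYP-D3(BJ)/def2-SVP in the gas phase, in electronic energy, above the complex of the two partners. And how far have the forming bonds come there? Early or late is judged here by the bond orders: on average the two forming bonds have come 32% of their way at the transition state (early under 40%, late over 60%), which makes it early; the place on the way, in per cent of the stretch, is a second measure. The path runs in one stage.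

On the far side of the transition state, the same two pairs, C6 with C3 and O8 with C4, stand like this: once 51% of the stretch of the path in which the bonds change lies behind, the electronic energy at B3LYP-D3(BJ)/def2-SVP in the gas phase has come to 17.1 kcal/mol above the complex of the two partners; C6-C3 measures 1.95 Å (bond order 0.56), O8-C4 measures 2.09 Å (0.41). The path goes on beyond the point at 51% of that stretch: the energy there is still 50.3 kcal/mol above the minimum at the product end of the path. For the step as a whole the calculation has a -33.2 kcal/mol reaction energy at B3LYP-D3(BJ)/def2-SVP in the gas phase, in electronic energy, between the minima at the two ends of the path.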